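I read the drawing first: `O=[C:1]1[O:4][CH2:6][CH:9]=[CH:2][C@H:8]1c1ccccn1`. C8 carries the pyridyl group and stands next to the carbonyl carbon C1. O4 joins C1 to the methylene carbon C6. The ring double bond is C9-C2, and it lies between C6 and C8. The molecule is a ring ester. Its ring has six atoms.

What has to change? C8-C1 breaks and C6-O4 breaks. O4-C1 rises to a double bond, and carbon dioxide leaves. C8-C2 rises to a double bond, C9-C6 rises to a double bond, and C2-C9 drops to a single bond. The four carbons C8, C2, C9 and C6 end up as a diene with the pyridyl group on C8.

All of this is common to both paths. I now look for the fork. It lies at the new double bond C8-C2, where the pyridyl group and the vinyl arm end up on opposite sides or on the same side. The E-alkene path ends in `C=C/C=C/c1ccccn1`. The Z-alkene path ends in `C=C/C=C\c1ccccn1`.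

The forecaster pictured the pyridyl group pointing outward on the E-alkene path. It reasoned that the group would begin to conjugate with the emerging diene there. The forecaster reasoned that on the Z-alkene path the group would have to sit inside the folding ring and twist. It argued that the twist would give up part of that conjugation. The forecaster expected that the E-alkene path would have the lower barrier, and it guessed a size for the gap.

The level is ωB97M-V/def2-TZVP//B3LYP-D3(BJ)/def2-SVP in the gas phase and the energies are given in electronic energy, unless something else is named; a barrier is counted from the reactant at its lowest located minimum. Concerning the order of the two barriers, the blind forecast that the E-alkene path would have the lower barrier holds: the barrier in electronic energy above the reactant at its lowest located minimum at ωB97M-V/def2-TZVP//B3LYP-D3(BJ)/def2-SVP in the gas phase on the Z-alkene path, 47.7 kcal/mol, is higher than that on the E-alkene path, 42.8 kcal/mol. The blind forecast of 3.0 kcal/mol for the gap by which the E-alkene path would lie below the other, both barriers taken in electronic energy above the reactant at its lowest located minimum at ωB97M-V/def2-TZVP//B3LYP-D3(BJ)/def2-SVP in the gas phase, came out 1.9 kcal/mol too small, which counts as a hit.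

I take the difference itself next. In the calculation, the barrier in electronic energy above the reactant at its lowest located minimum at ωB97M-V/def2-TZVP//B3LYP-D3(BJ)/def2-SVP in the gas phase of the Z-alkene path lies 4.9 kcal/mol above that of the E-alkene path. The E-alkene path is favoured over the Z-alkene path, of the paths computed.

Each path also has its end point, and I set the two side by side. The reaction energy in electronic energy between the separate, relaxed molecules of the two sides at ωB97M-V/def2-TZVP//B3LYP-D3(BJ)/def2-SVP in the gas phase on the Z-alkene path, -0.4 kcal/mol, is higher than that on the E-alkene path, -2.9 kcal/mol.

Now I enter the saddle points. The bond orders are of Wiberg's kind, in the IAO basis and the charges are IAO charges, at B3LYP-D3(BJ)/def2-SVP. I ask how far the two breaking bonds have come on each path. The optimised saddle point of the first path has lengths of 1.87 Å for C8-C1 and 2.07 Å for C6-O4 at the E-alkene transition state. C6-O4 is further along than C8-C1 at the E-alkene transition state. On the other path I find lengths of 1.85 Å for C8-C1 and 2.13 Å for C6-O4 at the Z-alkene transition state. C6-O4 is further along than C8-C1 at the Z-alkene transition state.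

Next I place each saddle point along its path. The transition state is central in both paths. I compare the two structures atom by atom. The two paths are about the same in the C8-C1 distance, the charge on C8, the charge on C6, the charge on O4 and the charge on C1, all at the transition state. I look for the quantity that separates them. C6-O4 at the Z-alkene transition state, 2.13 Å, is longer than that bond at the E-alkene transition state, 2.07 Å.

Does the C6-O4 distance at the transition state go along with the barrier here?

In this pair the lower barrier in electronic energy above the reactant at its lowest located minimum at ωB97M-V/def2-TZVP//B3LYP-D3(BJ)/def2-SVP in the gas phase goes with the shorter C6-O4 distance at the transition state.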